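The forecaster saw the structures, the bonds that change, the level, the medium and the question; it saw no number of the calculation. The reaction, with labels on the reacting atoms, is `Fc1c(F)c(F)c(-c2c[c:3]([O:6][CH2:4][CH:2]=[CH2:11])[cH:7][cH:9][cH:8]2)c(F)c1F>>Fc1c(F)c(F)c(C2=C[C:3](=[O:6])[C@H:7]([CH2:11][CH:2]=[CH2:4])[CH:9]=[CH:8]2)c(F)c1F`.

What do the structures show? The reactant is an allyl ether of a benzene ring. O6 joins ring carbon C3 to the chain C4, C2, C11, and the double bond of that chain lies between C2 and C11. C7 is a ring carbon next to C3 and bears a hydrogen. A pentafluorophenyl group stands on the ring carbon meta to C3. In the product, C7 is tetrahedral and carries the allyl chain through C11, and C3 is a carbonyl carbon.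

Which bonds change? C7-C11 forms and O6-C4 breaks. C3-O6 and C4-C2 rise to double bonds. C7-C3, C2-C11 and C7-C9 drop to single bonds, and C9-C8 rises to a double bond.

As drawn, from left to right, this step is a Claisen-type [3,3]-sigmatropic rearrangement of an allyl vinyl or allyl aryl ether, sulfide or amine.

What was the barrier expected to be? The forecaster expected the main cost to come from giving up the benzene ring on the way to the ring ketone. The forecaster thought the boat path would add a further penalty. The forecaster argued that the pentafluorophenyl group would withdraw electrons and nudge the barrier up. It concluded that these costs would give one figure for the barrier of the boat path.

What was the transition state expected to look like? The forecaster reasoned that the boat would widen the separation of the termini and keep C7-C11 long. It expected O6-C4 to be clearly stretched. The forecaster reasoned that a step running uphill would have a transition state that was not early. It argued that the partial nature of both bonds would keep that state from being late. It concluded that the transition state would be central.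

Now the energies. Unless something else is named, an energy here is an enthalpy at ωB97M-V/def2-TZVP on geometries from B3LYP-D3(BJ)/def2-SVP in the gas phase, and a barrier is counted from the minimum at the reactant end of the path. Between the two ends of the path the calculation places a 9.2 kcal/mol reaction energy in enthalpy between the minima at the two ends of the path at ωB97M-V/def2-TZVP//B3LYP-D3(BJ)/def2-SVP in the gas phase.

Does a surrounding medium touch the climb? Going from the gas phase to a conductor-like polarizable continuum model of acetonitrile at B3LYP-D3(BJ)/def2-SVP, in electronic energy, lowers the barrier, counted from the reactant at its lowest located minimum, by 2.1 kcal/mol. Going from the gas phase to the SMD (solvation model based on density) continuum model of toluene at B3LYP-D3(BJ)/def2-SVP, in electronic energy, moves the barrier, counted from the reactant at its lowest located minimum, by 0.8 kcal/mol, which counts as about the same.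

How high is the barrier itself? Keeping the structures of the saddle point and of the minima on both sides as B3LYP-D3(BJ)/def2-SVP gave them, the barrier in enthalpy above the minimum at the reactant end of the path in the gas phase is 35.6 kcal/mol at B3LYP-D3(BJ)/def2-SVP, 44.9 kcal/mol at M06-2X/6-31G(d), 39.4 kcal/mol at PBE0-D3(BJ)/def2-SVP, 37.7 kcal/mol at PBE0-D3(BJ)/def2-TZVP and 42.6 kcal/mol at ωB97M-V/def2-TZVP. The blind forecast of 38.0 kcal/mol for the barrier in enthalpy above the minimum at the reactant end of the path at ωB97M-V/def2-TZVP//B3LYP-D3(BJ)/def2-SVP in the gas phase lies 4.6 kcal/mol under the calculated value.

What does the saddle point look like? The optimised structure has a single imaginary frequency of 344i cm-1. Six of the eight labelled atoms form its ring, a boat, and a bond that changes lies outside that ring.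

How long are the two bonds there? The new carbon-carbon bond shows a C7-C11 distance of 2.26 Å at the transition state. The forecast of 2.35 Å for C7-C11 is 0.09 Å longer than the calculated value and counts as a hit. The path ends with a C7-C11 distance of 1.56 Å at the product end of the path. The carbon-oxygen bond starts from an O6-C4 distance of 1.42 Å at the reactant end of the path and then stands at an O6-C4 distance of 2.22 Å at the transition state. The forecast of 1.95 Å for O6-C4 is 0.27 Å shorter than the calculated value.

What do the electrons do? Bond orders are Wiberg bond orders in the IAO basis and charges are IAO charges, at B3LYP-D3(BJ)/def2-SVP. The two bonds that form and break carry a C7-C11 bond order of 0.35 at the transition state and an O6-C4 bond order of 0.24. The six-membered carbon ring and its oxygen have a C3-O6 bond order of 1.47, a C7-C3 bond order of 1.17 and a C7-C9 bond order of 1.27. The remaining bonds show a C4-C2 bond order of 1.54, a C2-C11 bond order of 1.42 and a C9-C8 bond order of 1.58. At the reactant end, the atoms of the breaking bond carry -0.33 e on O6 at the reactant end of the path and -0.04 e on C4. The saddle point has -0.45 e on O6 at the transition state and -0.16 e on C4.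

How do the two main bonds share the motion? C7-C11 makes up 58% of the stretching of the two forming and breaking bonds in the imaginary mode, and O6-C4 makes up 42% of the stretching of the two forming and breaking bonds in the imaginary mode. Along the path the bonds change in one stage.

Where on the path does the saddle point stand? C7-C11 has covered 36% of the way to its product bond order at the transition state. O6-C4 has covered 75% of the way to its product bond order. At the transition state, C7-C11 is less advanced than O6-C4. The two forming and breaking bonds have made 56% of their change in bond order on average at the transition state. The blind forecast that the transition state would be central holds: the saddle point is central.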